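`C/[C:2]([CH:3]=[C:4](N)N)=[C:1](/C)N`

The bonds of this step change within a ring of four reacting atoms at the saddle point, C1, C2, C3 and C4, and the reaction as drawn is `C/[C:2]([CH:3]=[C:4](N)N)=[C:1](/C)N>>C[C:2]1=[CH:3][C:4](N)(N)[C:1]1(C)N`. A carbon-carbon bond forms, a carbon-carbon single bond becomes a double bond and two carbon-carbon double bonds become single bonds: this step and the other members of its class, steps that start from one molecule, taken from a public data set and computed anew, share this pattern of bonds. Of a structure only the changing bonds, and which of them have an atom in common, decide on membership; 10 non-hydrogen atoms is the largest member's size. The reactant is an open-chain diene in which one double bond joins C1 and C2, another joins C3 and C4, and a single bond links C2 to C3. C1 carries a methyl group and an amino group, C2 carries a methyl group, C3 carries one hydrogen atom, and C4 carries two amino groups. C1 and C4 are the two ends of the diene, and C4-C1 forms as a new carbon-carbon single bond. C4-C3 drops to a single bond, C1-C2 drops to a single bond, and C2-C3 rises to a double bond. In the product, a cyclobutene, the new bond closes a ring of four carbon atoms; C1 now bears four single bonds, to C2, C4, its methyl group and its amino group, and C4 bears four single bonds, to C1, C3 and its two amino groups. The two barriers told here count from the minimum at the reactant end of the path; in this class one molecule passes through the saddle point; all at B3LYP-D3(BJ)/def2-SVP in the gas phase, the geometries and harmonic frequencies too. The zero-point energy is the vibrational energy left at absolute zero; the saddle point's share less the starting point's is added to the electronic barrier. For this step the calculation gives 40.7 kcal/mol in electronic energy and 39.0 kcal/mol with zero-point energy: its correction is -1.7 kcal/mol. Over 344 counted steps of the class: a median correction of -1.3 kcal/mol, -1.8 kcal/mol to -0.8 kcal/mol for four in five; this step's correction lies inside that range. A margin of 0.5 kcal/mol around the electronic barrier less 1.3 kcal/mol took in at least four in five of these steps: keep it for a further step. On this step the rule predicts 39.4 kcal/mol, the calculation finds 39.0 kcal/mol, 0.4 kcal/mol away, inside the margin.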